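Question: which numbers can be quoted as the barrier of the step `O=Cc1cccc(-[c:7]2[n:5][s:8][c:6](=O)[o:2]2)c1>>O=Cc1cccc([C:7]#[N+:5][S-:8])c1.O=[C:6]=[O:2]`, and from which starting point is each counted?

In the reactant `O=Cc1cccc(-[c:7]2[n:5][s:8][c:6](=O)[o:2]2)c1`, C7 carries the benzene ring with its formyl group in the meta position, and C7 is bonded to N5 and O2. C6 carries the carbonyl oxygen and is bonded to S8 and O2. Two bonds must break, C7-O2 and S8-C6. C7-N5 rises to a triple bond in `O=Cc1cccc(C#[N+][S-])c1`, and C6-O2 rises to a double bond in `O=C=O`.

As drawn, from left to right, this step is a loss of carbon dioxide from a 1,3,4-oxathiazol-2-one to a nitrile sulfide.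

From these structures the forecaster reasoned that nothing attacks from outside. It expected the barrier to be set by how much stabilization of the ring must be given up before the two fragments can profit from their own bonding. The forecaster judged the stretching of S8-C6 and C7-O2 to be the main cost. Heat should be needed for such a step. The forecaster expected the fragmentation to be uphill in electronic energy: a high-energy dipole would form and the ring would lose its delocalization, while carbon dioxide would be very stable.

For the count itself, energies are given in electronic energy at ωB97M-V/def2-TZVP//B3LYP-D3(BJ)/def2-SVP in the gas phase, unless something else is named, and a barrier is counted from the reactant at its lowest located minimum. The computed step has a barrier of 42.4 kcal/mol in electronic energy above the reactant at its lowest located minimum at ωB97M-V/def2-TZVP//B3LYP-D3(BJ)/def2-SVP in the gas phase. As to the height of this climb, the blind forecast of 33.0 kcal/mol for the barrier in electronic energy above the reactant at its lowest located minimum at ωB97M-V/def2-TZVP//B3LYP-D3(BJ)/def2-SVP in the gas phase came out 9.4 kcal/mol too low.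

Zero-point energy is the energy of vibration that a molecule retains even at its lowest vibrational level. Counting it gives a barrier of 40.3 kcal/mol in electronic energy with zero-point energy above the reactant at its lowest located minimum at ωB97M-V/def2-TZVP//B3LYP-D3(BJ)/def2-SVP in the gas phase. Next in line stands a barrier of 40.9 kcal/mol in enthalpy above the reactant at its lowest located minimum at ωB97M-V/def2-TZVP//B3LYP-D3(BJ)/def2-SVP in the gas phase. The step to free energy yields a barrier of 39.1 kcal/mol in free energy (harmonic, 1 atm) above the reactant at its lowest located minimum at ωB97M-V/def2-TZVP//B3LYP-D3(BJ)/def2-SVP in the gas phase. Treating the low modes apart gives a barrier of 39.5 kcal/mol in free energy (low modes after Grimme, 1 atm) above the reactant at its lowest located minimum at ωB97M-V/def2-TZVP//B3LYP-D3(BJ)/def2-SVP in the gas phase. The other standard state brings a barrier of 39.1 kcal/mol in free energy (harmonic, 1 M) above the reactant at its lowest located minimum at ωB97M-V/def2-TZVP//B3LYP-D3(BJ)/def2-SVP in the gas phase and a barrier of 39.5 kcal/mol in free energy (low modes after Grimme, 1 M) above the reactant at its lowest located minimum at ωB97M-V/def2-TZVP//B3LYP-D3(BJ)/def2-SVP in the gas phase.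

A second starting point remains for the count. Taken from it, the step has a barrier of 42.4 kcal/mol in electronic energy above the minimum at the reactant end of the path at ωB97M-V/def2-TZVP//B3LYP-D3(BJ)/def2-SVP in the gas phase.

What remains is where the step leads. The path ends with a reaction energy of 18.0 kcal/mol in electronic energy between the minima at the two ends of the path at ωB97M-V/def2-TZVP//B3LYP-D3(BJ)/def2-SVP in the gas phase. The calculation also gives a reaction energy of 8.8 kcal/mol in electronic energy between the minima at the two ends of the path at B3LYP-D3(BJ)/def2-SVP in the gas phase. The step further shows a reaction energy of 22.7 kcal/mol in electronic energy between the separate, relaxed molecules of the two sides at ωB97M-V/def2-TZVP//B3LYP-D3(BJ)/def2-SVP in the gas phase. The blind forecast of 11.0 kcal/mol for the reaction energy in electronic energy between the separate, relaxed molecules of the two sides at ωB97M-V/def2-TZVP//B3LYP-D3(BJ)/def2-SVP in the gas phase came out 11.7 kcal/mol too low.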